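`CS[CH:5]=[C:6]=O.C1CO[CH:3]=[CH:2]C1>>CS[C@@H:5]1[C:6](=O)[C@H:3]2OCCC[C@@H:2]12`

`O=[C:6]=[CH:5]Cl.C1CO[CH:3]=[CH:2]C1>>O=[C:6]1[C@H:5](Cl)[C@H:2]2CCCO[C@@H:3]12`

The two reactions shown share their class: either one, taken from left to right as drawn, is a [2+2] cycloaddition of a ketene with an alkene to a cyclobutanone.

The single change between the two structures is the group on C5: the methylthio member has a methylthio group there, bonded through its sulfur, and the chloro member has a chlorine atom. The left-hand side of each reaction holds two separate molecules. One is the ketene, in which C5 carries a hydrogen and the varied group and is doubly bonded to C6, and C6 is doubly bonded to oxygen. The other is a six-membered ring containing one oxygen atom, with C3 bonded to that oxygen and doubly bonded to C2. The right-hand side of each reaction holds one molecule, in which the six-membered ring shares the C3-C2 bond with a four-membered ring of C5, C6, C3 and C2; this is the cyclobutanone ring, with C6 as its carbonyl carbon. Two bonds are present on the right-hand side that are absent on the left: C5-C2 and C6-C3. C5-C6 drops to a single bond, and C3-C2 drops to a single bond. On both sides the changed group sits directly on C5, itself one of the atoms whose bonds change.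

The four numbers rest on the structures optimised at B3LYP-D3(BJ)/def2-SVP, on which the harmonic frequencies are computed at the same level; the reaction energies compared come from the single level B3LYP-D3(BJ)/def2-SVP, for the gas phase; lower means more negative or less positive, and a lower member is named only where the two differ by more than 1.0 kcal/mol; either member's reaction energy is a difference between the separate, relaxed molecules of the two sides: right-hand side less left-hand side; each free energy is that of ideal gases at 1 atm and 298.15 K; two molecules end as one in both reactions: translation and rotation are given up for vibration, a loss of entropy that the free energy counts and the electronic energy does not.

The methylthio member's reaction energy in electronic energy amounts to -19.9 kcal/mol, the chloro member's to -27.1 kcal/mol; the chloro member's reaction energy is the lower of the two, by 7.2 kcal/mol.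

The methylthio member has a reaction energy of -2.7 kcal/mol in free energy, the chloro member one of -10.2 kcal/mol; the two differ by 7.5 kcal/mol, with the chloro member the lower.

The difference, the chloro member's reaction energy less the methylthio member's, is itself a reaction energy: that of a formal exchange, the chloro member's reaction run forwards and the methylthio member's run backwards.

From electronic energy to free energy, +17.2 kcal/mol is the shift of the methylthio member's reaction energy and +16.9 kcal/mol that of the chloro member's; the difference reads -7.2 kcal/mol in electronic energy and -7.5 kcal/mol in free energy and so changes by 0.3 kcal/mol.

In this class, where 45 pairs of 58 reactions are counted, a pair's difference changes by a median of 0.4 kcal/mol, against 17.1 kcal/mol for a reaction energy alone, both as sizes; in eight pairs out of ten the change is 0.6 kcal/mol or less; of 39 pairs with a lower member in electronic energy, that member is still the lower in free energy in 38, the other one in none, and the call is too close in 1; that count includes this pair.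

Given a further pair from this class, no correction is applied: the difference in electronic energy is taken over in free energy, and eight times out of ten that misses by 0.6 kcal/mol or less; the ranking is kept in 38 of 39 ranked pairs; the 0.4 kcal/mol of a difference compares with 17.1 kcal/mol for a reaction energy on its own: at least double; the 0.6 kcal/mol reflects how the differences scatter, not how accurate the harmonic treatment is.

For this pair the rule is off by 0.3 kcal/mol, a miss within the 0.6 kcal/mol that covers eight pairs in ten; in electronic energy as in free energy, the lower reaction energy belongs to the chloro member.

How often such an estimate holds was counted on some computed cases of the class; for further cases it may hold less often.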